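Which bonds have to be made and broken in `[H]/N=[C:1](C)/[CH:5]=[CH:9]\[O:6]O>>[H]/N=[C:1](\C)[O:6]O.[CH:9]#[CH:5]`? C1-O6 is the new bond, and C1-C5 and C9-O6 break. C9-C5, a double bond in the reactant as drawn, stands as a triple bond in the product `C#C`. On both sides of the arrow, C1 carries its methyl group and its double bond to nitrogen, and O6 keeps its bond to the second oxygen.

What shape does the step pass through? At the saddle point the reacting atoms C1, C5, C9 and O6 form a ring of four atoms. That saddle point and the minima on both sides were optimised at B3LYP-D3(BJ)/def2-SVP in the gas phase, and each of the three other levels here is a single point on those geometries.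

How far does the barrier differ from level to level, and how high is it at each? Energies are given in electronic energy at B3LYP-D3(BJ)/def2-SVP in the gas phase, unless something else is named, and a barrier is counted from the minimum at the reactant end of the path.

Begin with B3LYP/def2-SVP, which keeps the basis set of the optimisation. What does this change of level do? In electronic energy in the gas phase, the change from B3LYP-D3(BJ)/def2-SVP to B3LYP/def2-SVP//B3LYP-D3(BJ)/def2-SVP moves the barrier, counted from the minimum at the reactant end of the path, by 0.5 kcal/mol, which counts as about the same.

Next comes M06-2X/def2-TZVP, where both parts of the name change. In electronic energy in the gas phase, the change from B3LYP-D3(BJ)/def2-SVP to M06-2X/def2-TZVP//B3LYP-D3(BJ)/def2-SVP lowers the barrier, counted from the minimum at the reactant end of the path, by 2.9 kcal/mol.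

And the last change of level? In electronic energy in the gas phase, the change from B3LYP-D3(BJ)/def2-SVP to ωB97M-V/def2-TZVP//B3LYP-D3(BJ)/def2-SVP lowers the barrier, counted from the minimum at the reactant end of the path, by 4.9 kcal/mol.

What are the barriers themselves, taken in the same order? The calculation assigns the step a barrier of 96.8 kcal/mol in electronic energy above the minimum at the reactant end of the path at B3LYP-D3(BJ)/def2-SVP in the gas phase. The same structures carry a barrier of 97.3 kcal/mol in electronic energy above the minimum at the reactant end of the path at B3LYP/def2-SVP//B3LYP-D3(BJ)/def2-SVP in the gas phase. For the next level, the step has a barrier of 93.9 kcal/mol in electronic energy above the minimum at the reactant end of the path at M06-2X/def2-TZVP//B3LYP-D3(BJ)/def2-SVP in the gas phase. The list of barriers closes with a barrier of 91.9 kcal/mol in electronic energy above the minimum at the reactant end of the path at ωB97M-V/def2-TZVP//B3LYP-D3(BJ)/def2-SVP in the gas phase.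

One question remains: what separates the two ends of the path, level by level? The computed value for the step starts with a 37.4 kcal/mol reaction energy in electronic energy between the minima at the two ends of the path at B3LYP-D3(BJ)/def2-SVP in the gas phase. Then comes a 35.8 kcal/mol reaction energy in electronic energy between the minima at the two ends of the path at B3LYP/def2-SVP//B3LYP-D3(BJ)/def2-SVP in the gas phase. The third entry is a 29.6 kcal/mol reaction energy in electronic energy between the minima at the two ends of the path at M06-2X/def2-TZVP//B3LYP-D3(BJ)/def2-SVP in the gas phase. The step closes with a 29.9 kcal/mol reaction energy in electronic energy between the minima at the two ends of the path at ωB97M-V/def2-TZVP//B3LYP-D3(BJ)/def2-SVP in the gas phase.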